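What the forecaster had in view was the reactant `CC1C[C:2](C)([N:5]=[O:3])[CH:7]1[NH2:9]`, the product `[H]/[N:9]=[CH:7]/C(C)C/[C:2](C)=[N:5]/[OH:3]`, the list of bonds that change, and the level and medium of the calculation. It had none of the calculated numbers. The drawn structures show a four-membered carbon ring in which C2 carries a methyl group and the nitroso group, and the neighbouring ring carbon C7 carries the amino group. Between reactant and product the ring bond C2-C7 breaks, N9-H9 breaks, and O3-H9 forms. The product is one open chain with an imine at C7 and an oxime at C2. The six atoms H9, N9, C7, C2, N5 and O3 make up the ring of reacting atoms at the saddle point.

From these structures the forecaster reasoned that opening a small ring should ease the cleavage of the carbon-carbon bond. It argued that the amino nitrogen would push toward C7 while the nitroso group would pull from C2, and that a bond between two carbons substituted in this manner should be weakened. It expected the two new double bonds to make the step run clearly toward the product. Against this, the forecaster thought that handing a hydrogen from nitrogen to oxygen would demand a tight six-membered arrangement, and that the ring bond would have to stretch before the new pi bonds could form. Weighing these points, the forecaster concluded that the barrier should be neither small nor prohibitive. The hydrogen was expected to sit about equally distant from N9 and O3. The forecaster judged that the pull toward the product and the cost of stretching the ring bond would balance, so that the transition state should be central.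

The geometry comes before the energies. At the saddle point the calculation gives 1.50 Å for O3-H9 and 1.12 Å for N9-H9 and 2.36 Å for C2-C7 at the transition state. For what follows, by bond order is meant the Wiberg bond order in the IAO basis, by charge the IAO charge, at B3LYP-D3(BJ)/def2-SVP on the data set's geometries. The bonds to the hydrogen show an N9-H9 bond order of 0.65 at the transition state and an O3-H9 bond order of 0.23, and for the ring bond the calculation gives a C2-C7 bond order of 0.18. On how much of its change each bond has made: C2-C7 has made 78% of its change in bond order, whereas N9-H9 has made 29% of its change in bond order and O3-H9 has made 27% of its change in bond order. Over all three, the three forming and breaking bonds have made 45% of their change in bond order on average. For the two carbon-nitrogen bonds the calculation gives a C7-N9 bond order of 1.60 and a C2-N5 bond order of 1.63.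

The question of height needs a convention: barriers are counted from the reactant as the data set optimised it on its own; unless something else is named they are given in electronic energy, in the gas phase, at B3LYP-D3/TZVP. Bond orders and charges are ours, at B3LYP-D3(BJ)/def2-SVP on the geometries of the RGD1 data set; the energies are that set's own, at B3LYP-D3/TZVP; the set assigned the saddle point to this reaction with a trained classifier, and it reports no path followed from it at a DFT level. The calculation gives a barrier in electronic energy at B3LYP-D3/TZVP in the gas phase (above the reactant as the data set optimised it on its own) that comes to 21.6 kcal/mol. For the two sides it gives a reaction energy in electronic energy at B3LYP-D3/TZVP in the gas phase (between the molecules of the two sides, each as the data set optimised it on its own) that comes to -24.5 kcal/mol. The way back has a reverse barrier of 46.1 kcal/mol in electronic energy at B3LYP-D3/TZVP in the gas phase (above the product as the data set optimised it on its own).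

The verdicts can now be taken item by item. On the height: the blind forecast of 27.0 kcal/mol for the barrier in electronic energy at B3LYP-D3/TZVP in the gas phase (above the reactant as the data set optimised it on its own) came out 5.4 kcal/mol too high. On the forming bond to oxygen: the blind forecast of 1.28 Å for O3-H9 at the transition state came out 0.22 Å too short. On the breaking bond to nitrogen: the forecast of 1.30 Å for N9-H9 came out 0.18 Å too long. On the position of the saddle point: the blind forecast that the transition state would be central holds: the transition state is central.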